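On seeing `Clc1cc2[nH]c(Cl)c(c2cc1)/[CH:8]=[N:9]/c1ccc(cc1)F.[C:5](=O)([OH:10])[C@H]1[N:7](CCC1)[C:2]1CCCC[CH:3]=1>>c1cc([NH:9][C@@H:8]([C@@H:3]2CCCC/[C:2]2=[N+:7]2\[C@H]([C:5]([O-:10])=O)CCC2)c2c3ccc(Cl)cc3[nH]c2Cl)ccc1F`, the forecaster reasoned that the carboxylic acid would activate the imine as it comes under attack. What happens here is an addition of a proline enamine to an imine. In the reactants N9 is doubly bonded to C8, N7 stands on C2 of the C2-C3 double bond, and H10 sits on O10 of the carboxylic acid. In the product C8-C3 and N9-H10 are new bonds and H10-O10 is lost. C2-C3 falls to a single bond, N9-C8 falls to a single bond, and N7-C2 becomes double. N7 carries the positive formal charge of the product, and O10 carries the negative one.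

The forecaster judged the imine to be only moderately electrophilic, with the indole ring donating into C8 and the two chlorine atoms tempering that donation. The forecaster reasoned that the pull of the acid on the imine and the contact between two large partners would offset much of the intrinsic barrier. It concluded that a positive barrier should remain. The forecaster argued that separating charge would be costly, so the proton should stay strongly shared between O10 and N9. N9 was thought to become a much stronger base than the developing carboxylate once C3 donates into the imine. The proton should therefore sit near the centre between the two atoms and slightly closer to N9. The forecaster expected a stretched H10-O10 bond and a partly formed N9-H10 bond at the saddle point.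

Both geometries and energies were produced by a neural network potential, OrbMol v2. For the energies, gas-phase electronic energy is meant, measured from the separate molecules, if nothing else is said. For the step as drawn, the calculation arrives at a barrier of 6.3 kcal/mol. The blind forecast of 4.0 kcal/mol for the barrier lay 2.3 kcal/mol too low. The two sides of the step are separated by a -9.5 kcal/mol reaction energy between the separate, relaxed molecules of the two sides. The barrier comes from a single starting conformer.

Now the geometry, beginning with the new carbon-carbon bond. The computed saddle point has C8-C3 at 2.27 Å at the transition state, and the product has C8-C3 of length 1.59 Å at the path's end. GFN2-xTB supplied the bond orders, of Wiberg's kind. The transition state shows C8-C3 with a bond order of 0.29 at the saddle, C2-C3 with a bond order of 1.40 and N7-C2 with a bond order of 1.34. Beside these stand N9-C8 with a bond order of 1.34 and O10-C5 with a bond order of 1.43.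

The proton comes next. The acid group of the reactant has an H10-O10 separation of 0.98 Å in the path's first minimum. The saddle point shows H10-O10 with a bond order of 0.09 in the transition structure, along with H10-O10 of length 1.66 Å in the transition structure. The guess of 1.27 Å for H10-O10 ended up 0.39 Å too short. On the nitrogen side, the product has N9-H10 at 1.02 Å at the product end. The saddle point shows N9-H10 with a bond order of 0.80 in the transition structure, along with N9-H10 at 1.05 Å in the transition structure. The forecast of 1.20 Å for N9-H10 turned out 0.15 Å too long. The potential was trained to match ωB97M-V/def2-TZVPD. The energy of the saddle point was lowered by three tenths of a kcal/mol, a shift fitted to DFT on like steps.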